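What could the forecaster see, and what not? It saw the two reactants, `N=[C:2](N)[NH2:6]` and `C/[CH:9]=[CH:3]\O`, the single product `[H]/N=[C:2](/N)[CH:9](C)[CH:3](O)[NH2:6]`, and the list of bonds that change. It saw no energy, no length and no bond order from the calculation.

What do the drawn structures demand? C9-C2 forms, C3-N6 forms, and C2-N6 breaks. C3-C9, a double bond in the reactant, drops to a single bond. The four atoms C2, N6, C3 and C9 make a ring of four at the saddle point.

How high did the forecaster think the barrier would be? The forecaster reasoned that a four-membered array of this kind should be electronically unfavourable, since forming and breaking bonds could not overlap well at one time. It reasoned that the substituents would give some help. C2 was thought to be electrophilic thanks to the imine nitrogen. The forecaster pictured C9 as nucleophilic through the push of the hydroxyl oxygen. It thought that C3 would grow electron-poor and could then take up N6. The forecaster concluded that the barrier would be high all the same.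

Where did it place the transition state? The forecaster argued that the delocalisation within both reactants would be spent. It inferred that the product should not be strongly stabilised, so that the transition state would not be pulled toward the reactant side. It guessed a central one.

What about the two new bonds? The forecaster expected the carbon-carbon contact to be the longer of the two. It reasoned that carbon-carbon bonding would be less advanced than the nitrogen transfer.

What does the geometry of the saddle point look like? The calculation gives C9-C2 at 1.75 Å and C3-N6 at 2.03 Å and C2-N6 at 1.54 Å at the transition state. The guess that the carbon-carbon contact would be the longer of the new bonds does not hold.

How far has each bond changed there? A word on terms: by bond order is meant the Wiberg bond order in the IAO basis, by charge the IAO charge, at B3LYP-D3(BJ)/def2-SVP on the data set's geometries. The calculation gives C9-C2 with a bond order of 0.65 at the transition state and C3-N6 with a bond order of 0.40. In shares of the change, C9-C2 stands at 68% of its change in bond order, and C3-N6 stands at 39% of its change in bond order. For the breaking bond, C2-N6 stands at 28% of its change in bond order. On the two forming bonds: at the transition state, C3-N6 is less advanced than C9-C2. The guess that carbon-carbon bonding would lag behind the nitrogen transfer does not hold. Over all three, the three forming and breaking bonds have made 45% of their change in bond order on average at the transition state. The calculation also gives a synchronicity of 0.74 at the transition state.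

How is charge spread over the ring? The calculation puts a charge of 0.34 e on C2 at the transition state and a charge of -0.20 e on C9. On the other pair it puts a charge of 0.20 e on C3 and a charge of -0.47 e on N6.

Which energies go with this picture? On the convention: the level is B3LYP-D3/TZVP in the gas phase and the energies are given in electronic energy, unless something else is named; a barrier is counted from the separate reactants, each as the data set optimised it on its own. The RGD1 data set gives the energies, at B3LYP-D3/TZVP; ours, on the set's geometries, are the bond orders and charges, at B3LYP-D3(BJ)/def2-SVP; the set assigned the saddle point to this reaction with a trained classifier, and it reports no path followed from it at a DFT level. The calculation gives a barrier of 60.6 kcal/mol in electronic energy at B3LYP-D3/TZVP in the gas phase (above the separate reactants, each as the data set optimised it on its own). For the two sides it gives a reaction energy of -18.8 kcal/mol in electronic energy at B3LYP-D3/TZVP in the gas phase (between the molecules of the two sides, each as the data set optimised it on its own). For the way back it gives a reverse barrier in electronic energy at B3LYP-D3/TZVP in the gas phase (above the product as the data set optimised it on its own) that comes to 79.4 kcal/mol.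

What became of the forecast, item by item? On the barrier: the blind forecast of 47.0 kcal/mol for the barrier in electronic energy at B3LYP-D3/TZVP in the gas phase (above the separate reactants, each as the data set optimised it on its own) lies 13.6 kcal/mol under the calculated value. On the position of the saddle point: the blind forecast that the transition state would be central holds: the saddle point is central. On the carbon-carbon bond: the blind forecast of 2.12 Å for C9-C2 at the transition state is 0.37 Å longer than the calculated value. On the carbon-nitrogen bond: the forecast of 1.95 Å for C3-N6 is 0.08 Å shorter than the calculated value and counts as a hit.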